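Someone who sees only the drawing looks straight at the ring on the left: `COC(=O)[c:9]1[n:5][n:6][n:7](-c2ccc(Br)cc2)[n:2]1>>COC(=O)[C:9]#[N+:2][N-:7]c1ccc(Br)cc1.[N:5]#[N:6]`. That ring has five members, four of them nitrogen. The ester group sits on C9 and the bromophenyl group on N7. Two bonds break, C9-N5 and N7-N6. N5 and N6 leave as dinitrogen, and C9, N2 and N7 remain as a three-atom chain. As drawn, from left to right, this step is a loss of dinitrogen from a 2,5-disubstituted tetrazole to a nitrile imine.

The forecaster reasoned that opening this ring would mean giving up its aromatic character before the triple bond of the leaving dinitrogen was complete. It expected the climb to need real heat. The forecaster thought the ester group on C9 would ease the climb by conjugating with the forming nitrile carbon. The bromophenyl group should spread the negative charge building on N7 and give a little further help. The forecaster judged that these two groups would put the barrier toward the lower end of the range for this ring type.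

Both breaking bonds were expected to be stretched but still unbroken at the top. C9-N5 should be the longer of the two, because that carbon would be moving toward a linear nitrile and the ester group would help it loosen. The forecaster thought the two nitrogens of N7-N6 would hold onto each other for somewhat longer. The forecaster concluded that the top of the climb would sit late on the path, because the aromatic character should be largely gone and the triple bond largely made by then.

Now to the calculated structure. The optimised saddle point has a single imaginary frequency of 427i cm-1. The path runs in two stages through a single transition state, with no minimum between them.

For the energies, barriers are counted from the minimum at the reactant end of the path; unless something else is named they are given in free energy (harmonic, 1 M), in the gas phase, at ωB97M-V/def2-TZVP//B3LYP-D3(BJ)/def2-SVP. The step carries a reaction energy in free energy (harmonic, 1 M) between the minima at the two ends of the path at ωB97M-V/def2-TZVP//B3LYP-D3(BJ)/def2-SVP in the gas phase that comes to 6.9 kcal/mol. The climb itself is a barrier of 38.4 kcal/mol in free energy (harmonic, 1 M) above the minimum at the reactant end of the path at ωB97M-V/def2-TZVP//B3LYP-D3(BJ)/def2-SVP in the gas phase. The blind forecast of 38.0 kcal/mol for the barrier in free energy (harmonic, 1 M) above the minimum at the reactant end of the path at ωB97M-V/def2-TZVP//B3LYP-D3(BJ)/def2-SVP in the gas phase came out 0.4 kcal/mol too low, which counts as a hit.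

Take the carbon end of the ring: the bond runs from C9-N5 at 1.36 Å at the reactant end of the path to C9-N5 at 1.79 Å at the transition state. The forecast of 2.05 Å for C9-N5 came out 0.26 Å too long. The nitrogen end opens from N7-N6 at 1.34 Å at the reactant end of the path to N7-N6 at 2.38 Å at the transition state. The forecast of 1.95 Å for N7-N6 came out 0.43 Å too short. The motion across the top comes next. Of the stretching of the two breaking bonds in the imaginary mode, C9-N5 makes up 95%.

For the electrons, bond orders are Wiberg bond orders in the IAO basis and charges are IAO charges, at B3LYP-D3(BJ)/def2-SVP. The atoms that leave are worth a look. N5 goes from -0.17 e on N5 at the reactant end of the path to 0.02 e on N5 at the transition state. N6 goes from -0.10 e on N6 at the reactant end of the path to 0.00 e on N6 at the transition state.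

Bond orders come next. The bond order of C9-N5 at the transition state, 0.49, is larger than that of N7-N6, 0.20. The same structure holds a bond order of 1.79 for C9-N2 at the transition state and a bond order of 2.65 for N6-N5. C9-N5 has made 63% of its change in bond order, and N7-N6 has made 84% of its change in bond order. Along the path C9-N5 lags behind N7-N6. On average the two breaking bonds stand at 74% of their change in bond order at the transition state. The blind forecast that the transition state would be late holds: this is a late transition state.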